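What is the barrier of the step `CC[C:8]1=[C:2](OC)[CH2:4][S:3](=O)(=O)[CH2:1]1>>CC[C:8]([C:2](OC)=[CH2:4])=[CH2:1].O=[S:3]=O`, and which number does "the barrier" stand for?

The reactant has a five-membered ring made of S3, C1, C8, C2 and C4. S3 carries two oxygens and is bonded to the two methylene carbons, C1 and C4. C8 and C2 share the ring double bond. C8 bears an ethyl group and is bonded to C1, while C2 bears a methoxy group and is bonded to C4. As drawn, C1-S3 and C4-S3 break, C4-C2 and C8-C1 each rise to a double bond, and C2-C8 drops to a single bond. S3 leaves with its two oxygens.

As drawn, from left to right, this step is a cheletropic loss of sulfur dioxide from a 3-sulfolene to a diene.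

The forecaster reasoned that both carbon-sulfur bonds would stretch at once in a cyclic movement of electrons. It argued that this stretching would be the basic cost of the step. The forecaster expected the methoxy and ethyl groups to lower that cost. For the energy balance, the forecaster judged that trading two carbon-sulfur single bonds for one additional carbon-carbon pi bond and free sulfur dioxide would leave the reaction energy positive. It expected the conjugation of the new diene to make up only part of that.

How high is the climb? One saddle point can carry several barrier numbers, all correct, according to the starting point, the level of theory and the medium. Unless something else is named, an energy here is an electronic energy at ωB97M-V/def2-TZVP on geometries from B3LYP-D3(BJ)/def2-SVP in the gas phase, and a barrier is counted from the reactant at its lowest located minimum. The calculation gives a 31.0 kcal/mol barrier in electronic energy above the reactant at its lowest located minimum at ωB97M-V/def2-TZVP//B3LYP-D3(BJ)/def2-SVP in the gas phase. The blind forecast of 33.0 kcal/mol for the barrier in electronic energy above the reactant at its lowest located minimum at ωB97M-V/def2-TZVP//B3LYP-D3(BJ)/def2-SVP in the gas phase lies 2.0 kcal/mol over the calculated value and counts as a hit.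

A single molecule enters this step, so there is no pair of partners to separate. The starting point can still change. Beside the first number stands a 30.9 kcal/mol barrier in electronic energy above the minimum at the reactant end of the path at ωB97M-V/def2-TZVP//B3LYP-D3(BJ)/def2-SVP in the gas phase.

The same structures can also be taken to other levels of theory. On the geometries optimised at B3LYP-D3(BJ)/def2-SVP, the saddle point's and those of the minima on both sides, the barrier in electronic energy above the reactant at its lowest located minimum in the gas phase comes to 16.7 kcal/mol at B3LYP-D3(BJ)/def2-SVP, 19.7 kcal/mol at B3LYP-D3(BJ)/6-31G(d), 25.1 kcal/mol at M06-2X/6-311+G(d,p), 25.1 kcal/mol at ωB97X-D/def2-SVP and 31.0 kcal/mol at ωB97M-V/def2-TZVP. Each of these can then be set against the level of the geometries. In electronic energy in the gas phase, the change from B3LYP-D3(BJ)/def2-SVP to B3LYP-D3(BJ)/6-31G(d)//B3LYP-D3(BJ)/def2-SVP raises the barrier, counted from the reactant at its lowest located minimum, by 3.0 kcal/mol. In the same way, in electronic energy in the gas phase, the change from B3LYP-D3(BJ)/def2-SVP to M06-2X/6-311+G(d,p)//B3LYP-D3(BJ)/def2-SVP raises the barrier, counted from the reactant at its lowest located minimum, by 8.4 kcal/mol. For the remaining level, in electronic energy in the gas phase, the change from B3LYP-D3(BJ)/def2-SVP to ωB97X-D/def2-SVP//B3LYP-D3(BJ)/def2-SVP raises the barrier, counted from the reactant at its lowest located minimum, by 8.4 kcal/mol.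

Continuum solvents come last, with two models for each of two solvents. Going from the gas phase to a conductor-like polarizable continuum model of acetonitrile at B3LYP-D3(BJ)/def2-SVP, in electronic energy, moves the barrier, counted from the reactant at its lowest located minimum, by 0.4 kcal/mol, which counts as about the same. Likewise, going from the gas phase to the SMD (solvation model based on density) continuum model of acetonitrile at B3LYP-D3(BJ)/def2-SVP, in electronic energy, moves the barrier, counted from the reactant at its lowest located minimum, by 0.6 kcal/mol, which counts as about the same. For the second solvent, going from the gas phase to a conductor-like polarizable continuum model of toluene at B3LYP-D3(BJ)/def2-SVP, in electronic energy, moves the barrier, counted from the reactant at its lowest located minimum, by 0.3 kcal/mol, which counts as about the same. With its other model, going from the gas phase to the SMD (solvation model based on density) continuum model of toluene at B3LYP-D3(BJ)/def2-SVP, in electronic energy, moves the barrier, counted from the reactant at its lowest located minimum, by 0.6 kcal/mol, which counts as about the same.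

The step leads to the diene `C=C(CC)C(=C)OC` and sulfur dioxide, `O=S=O`. Its energy balance begins with a reaction energy in electronic energy between the minima at the two ends of the path at ωB97M-V/def2-TZVP//B3LYP-D3(BJ)/def2-SVP in the gas phase that comes to 9.9 kcal/mol. Beside it stands a reaction energy in electronic energy between the minima at the two ends of the path at B3LYP-D3(BJ)/def2-SVP in the gas phase that comes to -5.1 kcal/mol. The calculation closes the balance with a reaction energy in electronic energy between the separate, relaxed molecules of the two sides at ωB97M-V/def2-TZVP//B3LYP-D3(BJ)/def2-SVP in the gas phase that comes to 14.9 kcal/mol. The blind forecast of 13.0 kcal/mol for the reaction energy in electronic energy between the separate, relaxed molecules of the two sides at ωB97M-V/def2-TZVP//B3LYP-D3(BJ)/def2-SVP in the gas phase lies 1.9 kcal/mol under the calculated value and counts as a hit.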